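`F[C:2]([CH:1]=[CH2:6])=[CH2:4].N#Cc1cccc([CH:9]=[O:3])c1`

Fluorine stands on C2 of the diene `[CH2:6]=[CH:1][C:2](=[CH2:4])F`, next to the methylene end C4 and next to C1, whose other neighbour is the methylene end C6. In the aldehyde `N#Cc1cccc([CH:9]=[O:3])c1`, C9 carries O3, one hydrogen and an aryl ring with a cyano group at the meta position. The step as drawn is `F[C:2]([CH:1]=[CH2:6])=[CH2:4].N#Cc1cccc([CH:9]=[O:3])c1>>N#Cc1cccc([C@H:9]2[CH2:6][CH:1]=[C:2](F)[CH2:4][O:3]2)c1`. The step drawn here, read from left to right, is a hetero-Diels-Alder reaction of a diene with a heterodienophile. Two bonds form, C6-C9 and C4-O3. C1-C2 rises to a double bond, while C6-C1, C2-C4 and C9-O3 each drop to a single bond. The drawn product holds a ring of six atoms: O3, C9, C6, C1, C2 and C4. The saddle point treated here is the exo one.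

The forecaster reasoned that an aldehyde carbonyl is a modest partner, so the barrier should exceed that of a comparable all-carbon cycloaddition. It reasoned that the cyano group would pull that barrier down somewhat. The forecaster reasoned that two pi bonds become two sigma bonds, so the reaction should be downhill. It reasoned that the strong carbon-oxygen pi bond should make the gain smaller than in an all-carbon case.

Throughout, unless something else is named, an energy here is an electronic energy at ωB97M-V/def2-TZVP on geometries from B3LYP-D3(BJ)/def2-SVP in the gas phase and a barrier is counted from the separated molecules. The calculation assigns this saddle point a barrier of 29.7 kcal/mol above the separated molecules, in electronic energy at ωB97M-V/def2-TZVP//B3LYP-D3(BJ)/def2-SVP in the gas phase. The blind forecast of 22.0 kcal/mol for the barrier in electronic energy above the separated molecules at ωB97M-V/def2-TZVP//B3LYP-D3(BJ)/def2-SVP in the gas phase lies 7.7 kcal/mol under the calculated value.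

The same structure can be described by other kinds of energy. With zero-point energy, the calculation arrives at a barrier of 31.3 kcal/mol above the separated molecules, in electronic energy with zero-point energy at ωB97M-V/def2-TZVP//B3LYP-D3(BJ)/def2-SVP in the gas phase. Enthalpy yields a barrier of 30.5 kcal/mol above the separated molecules, in enthalpy at ωB97M-V/def2-TZVP//B3LYP-D3(BJ)/def2-SVP in the gas phase. Free energy yields a barrier of 44.5 kcal/mol above the separated molecules, in free energy (harmonic, 1 atm) at ωB97M-V/def2-TZVP//B3LYP-D3(BJ)/def2-SVP in the gas phase. The treatment of low modes after Grimme gives each vibration an entropy between that of a harmonic oscillator and that of a free rotor, closer to the rotor the softer the vibration, while zero-point energy and enthalpy stay harmonic. With that treatment, the saddle point stands at a barrier of 45.4 kcal/mol above the separated molecules, in free energy (low modes after Grimme, 1 atm) at ωB97M-V/def2-TZVP//B3LYP-D3(BJ)/def2-SVP in the gas phase. A change of standard state yields a barrier of 42.6 kcal/mol above the separated molecules, in free energy (harmonic, 1 M) at ωB97M-V/def2-TZVP//B3LYP-D3(BJ)/def2-SVP in the gas phase. The Grimme treatment in that standard state yields a barrier of 43.5 kcal/mol above the separated molecules, in free energy (low modes after Grimme, 1 M) at ωB97M-V/def2-TZVP//B3LYP-D3(BJ)/def2-SVP in the gas phase.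

All of these values start from the separated molecules. The complex of the two partners offers a second zero. From it, the same saddle point stands at a barrier of 30.8 kcal/mol above the complex of the two partners, in electronic energy at ωB97M-V/def2-TZVP//B3LYP-D3(BJ)/def2-SVP in the gas phase. The low-mode treatment on that zero yields a barrier of 34.5 kcal/mol above the complex of the two partners, in free energy (low modes after Grimme, 1 atm) at ωB97M-V/def2-TZVP//B3LYP-D3(BJ)/def2-SVP in the gas phase.

The step ends in the product `N#Cc1cccc([C@H]2CC=C(F)CO2)c1`. The path closes with a reaction energy that comes to -22.8 kcal/mol between the minima at the two ends of the path, in electronic energy at ωB97M-V/def2-TZVP//B3LYP-D3(BJ)/def2-SVP in the gas phase. The geometry method yields a reaction energy that comes to -19.9 kcal/mol between the minima at the two ends of the path, in electronic energy at B3LYP-D3(BJ)/def2-SVP in the gas phase. The calculation also reports a reaction energy that comes to -24.0 kcal/mol between the separate, relaxed molecules of the two sides, in electronic energy at ωB97M-V/def2-TZVP//B3LYP-D3(BJ)/def2-SVP in the gas phase. The blind forecast of -24.0 kcal/mol for the reaction energy in electronic energy between the separate, relaxed molecules of the two sides at ωB97M-V/def2-TZVP//B3LYP-D3(BJ)/def2-SVP in the gas phase is exactly the calculated value and counts as a hit.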